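Which bonds have to be made and broken, and between which atoms? You read that off the drawing: `O=[C:5]=[CH:4]Cl.C1[CH:1]=[CH:6]1>>O=[C:5]1[C@@H:4](Cl)[C@@H:6]2C[C@H:1]12`. As drawn, from left to right, this step is a [2+2] cycloaddition of a ketene with an alkene to a cyclobutanone. What are the two molecules? On the left you have chloroketene, where C5 carries the oxygen and is double-bonded to C4, and C4 carries chlorine and one hydrogen. Beside it stands cyclopropene, a three-membered ring in which C1 and C6 are joined by the double bond, each with one hydrogen, and a methylene carbon bridges them. What has to happen? The new bond C4-C6 forms, the new bond C5-C1 forms, and no bond breaks: C4-C5 drops to a single bond, and C1-C6 drops to a single bond. What do you get? A four-membered ring of C5, C4, C6 and C1, sharing C1-C6 with the three-membered ring. As its zero a barrier has the separated molecules; barriers are told in electronic energy, at B3LYP-D3(BJ)/def2-SVP; every structure stays as optimised in the gas phase; a solvent model changes the energy alone. From the gas phase to a conductor-like polarizable continuum model of toluene this step's barrier goes from 9.0 kcal/mol to 7.5 kcal/mol; the shift with the change of medium is -1.5 kcal/mol. Looking at all 79 counted steps of this class, this change of medium moves the barrier by -1.7 kcal/mol in the median; -3.1 kcal/mol to -0.9 kcal/mol covers eight of ten steps; this step, itself counted, lies within that span. Where a further step of this class comes in, take 1.7 kcal/mol off its barrier in the gas phase to estimate the one in the conductor-like model of toluene, the margin being 1.4 kcal/mol, the farthest that the span runs from its median; such a margin leaves the continuum model's own error aside; the margin of this class is larger than half of its median shift (1.4 kcal/mol against 1.7 kcal/mol): in eight of ten counted steps the barrier shifts the same way, by -3.1 kcal/mol at one end and -0.9 kcal/mol at the other. Taking this step as the case, 9.0 kcal/mol less 1.7 kcal/mol is 7.3 kcal/mol, beside 7.5 kcal/mol computed in the conductor-like model of toluene, and that leaves 0.2 kcal/mol, inside the margin; the barrier in the gas phase, left as it is, lies 1.5 kcal/mol from the value computed in the conductor-like model of toluene.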